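In `[H]/[N:6]=[N:9]/[N:4](C)[CH:2]=O>>[H]/[N:6]=[N+:9](\[CH:2]=O)[N-:4]C` the bond to make is C2-N9 and the bond to break is N4-C2. By its class are meant the steps of two public data sets, computed anew, that share its pattern of bonds formed, broken and changed in order between the same elements. The reactant is an open chain of three nitrogen atoms, N6, N9 and N4, with no formal charge anywhere. N6 stands at one end of the chain, carries a single hydrogen and is joined to N9 by a double bond. N9, the middle atom, has two neighbours, N6 and N4, and reaches N4 by a single bond. N4 stands at the other end and has three neighbours: N9, a methyl group and C2. C2 is the carbon of a formyl group, with one hydrogen and a double bond to oxygen, and in the reactant its only link to the nitrogen chain is N4-C2. The step carries that formyl group from the end nitrogen to the middle one, across the bond that joins N4 and N9. N4-C2 breaks and C2-N9 forms, and C2 keeps its hydrogen and its oxygen throughout. The methyl group stays on N4, the hydrogen stays on N6, and the single bond between N4 and N9 is drawn in both structures. N9-N6 is drawn as a double bond on both sides of the arrow. The product has the new bond from N9 to the formyl carbon. N9 now bears three neighbours, N6, N4 and C2, and a formal plus charge. N4 now bears N9 and the methyl group, and a formal minus charge. The two charges stand on neighbouring atoms, and the molecule as a whole is neutral. Counted from the minimum at the reactant end of the path: electronic energies, gas phase, geometries from B3LYP-D3(BJ)/def2-SVP throughout. 55.1 kcal/mol at B3LYP/def2-SVP, 55.6 kcal/mol at B3LYP-D3(BJ)/def2-SVP: this step's barrier moves by +0.5 kcal/mol between the two. For that change the class's median is +0.3 kcal/mol over 59 steps computed alike; eight of ten lie between -0.6 kcal/mol and +0.7 kcal/mol; this step lies inside that span. A small median move, +0.3 kcal/mol: what counts on a next step of this class computed alike is the allowance, 0.9 kcal/mol around the barrier at B3LYP/def2-SVP with the median added: it held in eight of ten or more of these steps. This step's own sum, 55.4 kcal/mol, misses its barrier at B3LYP-D3(BJ)/def2-SVP by 0.2 kcal/mol: within the allowance; taken as it is, the barrier at B3LYP/def2-SVP misses that at B3LYP-D3(BJ)/def2-SVP by 0.5 kcal/mol; this step is itself among the 59 steps counted.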